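Look at the drawn reaction: `C[C:9](C)=[N+:4]=[N-:3].COC[C:7]#[C:2]C>>COC[C:7]1=[C:2](C)[C:9](C)(C)[N:4]=[N:3]1`. The diazo carbon C9 carries two methyl groups, and the alkyne carbon C2 carries one methyl group. The other alkyne carbon, C7, carries the methoxymethyl group. Now swap that one group, and you have `C[C:9](C)=[N+:4]=[N-:3].CC[C:7]#[C:2]C>>CC[C:7]1=[C:2](C)[C:9](C)(C)[N:4]=[N:3]1`, where C7 carries an ethyl group and everything else stays as drawn.

Where does the change sit? It sits right on a reacting atom. C9-C2 forms, N3-C7 forms, and a ring of five atoms closes. Both groups are attached to C7 through a methylene. In the methoxymethyl group an oxygen stands on that methylene, and in the ethyl group a methyl stands there.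

What would you expect from the structures alone? The forecaster reasoned that neither group would conjugate with the triple bond. It reasoned that the oxygen would withdraw electrons by induction and would lower the unoccupied orbital of the alkyne slightly. The forecaster judged the diazo compound a strongly nucleophilic dipole, and it expected the gap between the dipole's occupied orbital and that unoccupied orbital to shrink. The forecaster thought the ether oxygen could add a stabilizing contact with the central nitrogen. The forecaster expected the methoxymethyl member to have the lower barrier, and it expected a gap of the size that a remote inductive effect should give.

Now the barriers: energies are given in electronic energy at ωB97M-V/def2-TZVP//B3LYP-D3(BJ)/def2-SVP in the gas phase and a barrier is counted from the separated molecules, unless something else is named. The blind forecast that the methoxymethyl member would have the lower barrier holds: the barrier in electronic energy above the separated molecules at ωB97M-V/def2-TZVP//B3LYP-D3(BJ)/def2-SVP in the gas phase for the ethyl member, 15.6 kcal/mol, is higher than that for the methoxymethyl member, 13.3 kcal/mol. In the calculation, the barrier in electronic energy above the separated molecules at ωB97M-V/def2-TZVP//B3LYP-D3(BJ)/def2-SVP in the gas phase of the methoxymethyl member lies 2.3 kcal/mol below that of the ethyl member. The blind forecast of 1.5 kcal/mol for the gap by which the methoxymethyl member would lie below the other, both barriers taken in electronic energy above the separated molecules at ωB97M-V/def2-TZVP//B3LYP-D3(BJ)/def2-SVP in the gas phase, came out 0.8 kcal/mol too small, which counts as a hit.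

What do you see when you open up the two transition states? The bond orders are of Wiberg's kind, in the IAO basis and the charges are IAO charges, at B3LYP-D3(BJ)/def2-SVP. The transition state is early in both members.

Start with the atom that carries the change. The optimised structures show a charge of -0.10 e on C7 at the transition state of the methoxymethyl member and a charge of -0.08 e on C7 at the transition state of the ethyl member.

What about the two new bonds, C9-C2 and N3-C7, and the other reacting atoms? The two members are about the same in the share of its change in bond order that C9-C2 has made, the share of its change in bond order that N3-C7 has made, the charge on C9, the charge on N3 and the charge on C2, all at the transition state.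

And where does the step end? You can read the ring off the drawing, for instance `COC[C:7]1=[C:2](C)[C:9](C)(C)[N:4]=[N:3]1`, with C2-C7 now a double bond and C9-N4 now a single bond. For the energy of that end point, the reaction energy in electronic energy between the separate, relaxed molecules of the two sides at ωB97M-V/def2-TZVP//B3LYP-D3(BJ)/def2-SVP in the gas phase for the ethyl member, -60.0 kcal/mol, and that for the methoxymethyl member, -60.5 kcal/mol, are about the same.

A final look at the two barriers: the barrier in electronic energy above the separated molecules at B3LYP-D3(BJ)/def2-SVP in the gas phase for the methoxymethyl member, 10.6 kcal/mol, is lower than that for the ethyl member, 12.8 kcal/mol.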